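`N#Cc1ccc(-c2cc[c:3]([N:9]=[N+:7]=[N-:1])[n:8]c2)cc1`

One bond has to be made and, as drawn, none has to be broken: N8-N1 forms, joining the ring nitrogen of the pyridine to the terminal nitrogen of the azide group, and C3-N9 gains double-bond character. The full change is `N#Cc1ccc(-c2cc[c:3]([N:9]=[N+:7]=[N-:1])[n:8]c2)cc1>>N#Cc1ccc(-c2cc[c:3]3[n:9][n:7][n:1][n:8]3c2)cc1`. The reactant `N#Cc1ccc(-c2cc[c:3]([N:9]=[N+:7]=[N-:1])[n:8]c2)cc1` consists of two six-membered rings, a pyridine and a benzene ring, joined by a single carbon-carbon bond. The azide group is a chain of three nitrogen atoms, N9, N7 and N1, drawn with a positive formal charge on N7 and a negative formal charge on N1. N9 is bonded to C3, the pyridine carbon next to N8. C3 carries no hydrogen; its neighbours are N8, N9 and a ring carbon that bears hydrogen. N8 carries no substituent in the reactant, and its two neighbours are C3 and a ring carbon that bears hydrogen. That second carbon is attached to the pyridine carbon holding the benzene ring, and this pyridine carbon stands para to C3. The benzene ring bears a cyano group para to its link to the pyridine. The product `N#Cc1ccc(-c2cc[c:3]3[n:9][n:7][n:1][n:8]3c2)cc1` has a five-membered tetrazole ring fused to the six-membered pyridine ring. The new ring runs through C3, N9, N7, N1 and N8, and C3 and N8 belong to both rings. The azide group is gone as a separate substituent, and its three nitrogen atoms are now ring members. N8 now has three ring bonds. The benzene ring with its cyano group remains on the same pyridine carbon, para to C3, unchanged as drawn. 53 reactions that we have computed ourselves make up a card of this reaction's class: each, as drawn, an azide-tetrazole ring closure, each with a path that joins its two ends; all of them start from a 2-azidopyridine with a group at position 5. Energies are electronic energies at ωB97M-V/def2-TZVP//B3LYP-D3(BJ)/def2-SVP in the gas phase; a barrier counts from the minimum at the reactant end of the path. The card's median barrier is 20.2 kcal/mol, and eight of ten of its barriers lie between 19.9 kcal/mol and 20.5 kcal/mol. The card's test on itself: each member is left out in turn and given the median of the others; the mean absolute error is 0.2 kcal/mol, and 100% of the estimates lie within two kcal/mol. This reaction's own estimate, made without it, is 20.2 kcal/mol. Its calculated barrier is 20.5 kcal/mol. That lies at the upper edge of the span of the card's middle eight tenths. At 0.3 kcal/mol too low, the estimate's miss is about as large as the card's mean error of 0.2 kcal/mol. At the saddle point, N8-N1: between 1.97 Å and 1.98 Å in eight of ten of the card's reactions, 1.98 Å by the card's estimate, 1.97 Å in the calculation. The saddle point is early, judged by how far the bond changes have come.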